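Take the drawing first: `N#Cc1cccc([C:4]#[N+:7][CH2-:8])c1.Fc1cc(F)cc([C:6]#[N:5])c1>>N#Cc1cccc([C:4]2=[N:7][CH2:8][N:5]=[C:6]2c2cc(F)cc(F)c2)c1`. C4 carries a benzene ring with a cyano group meta to it, and N7 links C4 to C8, a methylene end with a formal negative charge beside the positive N7. C6 carries a benzene ring with two fluorines, both meta to C6, and N5 at the far end of that cyano group carries no substituent. Partner A is `[CH2-:8][N+:7]#[C:4]c1cccc(C#N)c1`, which bears C4, N7 and C8, and partner B is `[N:5]#[C:6]c1cc(F)cc(F)c1`, which bears N5 and C6. The step drawn here, read from left to right, is a 1,3-dipolar cycloaddition of a nitrile ylide to a cyano group.

Two bonds form, C4-C6 and C8-N5. The product holds a five-membered ring with two nitrogens in it. C6-N5 and C4-N7 are each drawn triple on the left and double on the right. That leaves plenty to ask. How long are the new contacts at the transition state? Do the two new bonds grow in step? Where between the two ends does this point lie? Which partner hands over electrons, and what does each partner pay to get into shape?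

Begin with the geometry. The saddle point shows lengths of 2.24 Å for C4-C6 and 2.35 Å for C8-N5 at the transition state. The ring in the product has a C4-C6 distance of 1.51 Å at the product end of the path and a C8-N5 distance of 1.45 Å.

Distances alone leave the progress of each bond open. For that, by bond order is meant the Wiberg bond order in the IAO basis, by charge the IAO charge, at B3LYP-D3(BJ)/def2-SVP. The calculation finds a bond order of 0.27 for C4-C6 at the transition state and a bond order of 0.24 for C8-N5. Set against the whole path, C4-C6 stands at 26% of its change in bond order, and C8-N5 stands at 23% of its change in bond order. At the transition state, C4-C6 and C8-N5 are about equally far along. Of the bonds already in place, the structure has a bond order of 2.57 for C6-N5 at the transition state and a bond order of 1.51 for C8-N7. Where does that put the saddle point? This is an early transition state, and the path has a single stage.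

Now the electrons. Partner A has given up 0.19 e of charge at the transition state, and partner B has taken up 0.19 e of charge at the transition state.

Energies come in next, and here the level is PBE0-D3(BJ)/def2-SVP//B3LYP-D3(BJ)/def2-SVP in the gas phase, energies are told in electronic energy and a barrier is measured from the separated molecules, save where something else is named. Among the frontier orbitals, the gap from the HOMO of partner A to the LUMO of partner B at B3LYP-D3(BJ)/def2-SVP, 3.8 eV, is smaller than the gap from the HOMO of partner B to the LUMO of partner A at B3LYP-D3(BJ)/def2-SVP, 5.5 eV. What about the price of bending each partner? The electronic distortion energy of partner B at B3LYP-D3(BJ)/def2-SVP in the gas phase, 7.4 kcal/mol, is smaller than that of partner A, 14.3 kcal/mol. Against that bill stands an electronic interaction energy of -19.0 kcal/mol between the two distorted partners at the transition state at B3LYP-D3(BJ)/def2-SVP in the gas phase.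

How high is the pass, then? The calculation puts it at a barrier of 1.6 kcal/mol at PBE0-D3(BJ)/def2-SVP//B3LYP-D3(BJ)/def2-SVP in the gas phase, in electronic energy, above the separated molecules. A second starting point gives a barrier of 12.9 kcal/mol at PBE0-D3(BJ)/def2-SVP//B3LYP-D3(BJ)/def2-SVP in the gas phase, in electronic energy, above the complex of the two partners. Keep basis-set superposition in mind: with a double-zeta basis, partners that sit close use each other's basis functions, so the complex and the saddle point both come out a few kcal/mol too low relative to the separated molecules. And where does the step end? It ends with a reaction energy of -72.5 kcal/mol at PBE0-D3(BJ)/def2-SVP//B3LYP-D3(BJ)/def2-SVP in the gas phase, in electronic energy, between the separate, relaxed molecules of the two sides. With the geometries unchanged, a better level, ωB97M-V/def2-TZVP, gives this step a barrier of 15.7 kcal/mol above the complex of the two partners and a reaction energy of -65.5 kcal/mol.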